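Two molecules and one new ring: that is the first thought on seeing `COC(=O)[N:5]=[N+:6]=[N-:1].C[C:4](C1CC1)=[CH2:2]>>COC(=O)[N:5]1[N:6]=[N:1][C@@:4](C)(C2CC2)[CH2:2]1`. As drawn, from left to right, this step is a 1,3-dipolar cycloaddition of an azide to an alkene. Partner A is `COC(=O)[N:5]=[N+:6]=[N-:1]`, which bears N1, N5 and N6, and partner B is `[CH2:2]=[C:4](C)C1CC1`, which bears C2 and C4. What can you read off the drawing? N5 carries the ester group. C4 carries a methyl and a cyclopropyl group, and C2 is the methylene end of the double bond. N5-C2 and N1-C4 are the new bonds, and the product holds a ring of five atoms: N5, N6, N1, C4 and C2.

Now follow the forecaster, who had the structures and no number. What would decide the barrier? The forecaster reasoned that the ester group on N5 would pull electron density from the azide and lower its acceptor orbital. It reasoned that the methyl and cyclopropyl groups on C4 would push density into the alkene and raise its donor orbital. Alkene donor into azide acceptor should then be the main interaction, and that should bring the barrier below that of a bare azide with a bare alkene. The forecaster argued that the two groups on C4 would hinder the approach and add a cost at the bond forming there. The forecaster judged the gain and the cost together and named one figure for the barrier.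

And the bonds? The forecaster expected them to be distinctly unequal. The forecaster reasoned that N5-C2 would be the shorter one because the methylene end C2 would carry the larger donor coefficient and meet less hindrance. N1-C4 should be the longer one because the methyl and cyclopropyl groups would stabilise positive charge at C4 and hinder the approach there. The forecaster concluded that the transition state would sit in the middle of the path, with both bonds engaged and still short of their final lengths.

Now the calculation. Unless the sentence names something else, read every energy as electronic energy at ωB97M-V/def2-TZVP on geometries from B3LYP-D3(BJ)/def2-SVP in the gas phase and every barrier as measured from the separated molecules. How many stops lie on the way? The path has a single stage. How high is the barrier? Level after level on the same structures (the saddle point and the minima on both sides, from B3LYP-D3(BJ)/def2-SVP), the barrier in electronic energy above the separated molecules in the gas phase reads 14.4 kcal/mol at B3LYP-D3(BJ)/def2-SVP, 13.3 kcal/mol at B3LYP-D3(BJ)/6-31G(d), 18.7 kcal/mol at B3LYP-D3(BJ)/def2-TZVP, 24.6 kcal/mol at M06-2X/def2-TZVP and 21.9 kcal/mol at ωB97M-V/def2-TZVP. The blind forecast of 18.5 kcal/mol for the barrier in electronic energy above the separated molecules at ωB97M-V/def2-TZVP//B3LYP-D3(BJ)/def2-SVP in the gas phase turned out 3.4 kcal/mol too low. Over the whole step you then have a reaction energy of -33.0 kcal/mol at ωB97M-V/def2-TZVP//B3LYP-D3(BJ)/def2-SVP in the gas phase, in electronic energy, between the separate, relaxed molecules of the two sides.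

What does reaching the saddle point cost each partner? The electronic distortion energy of partner A at B3LYP-D3(BJ)/def2-SVP in the gas phase, 23.6 kcal/mol, is larger than that of partner B, 7.1 kcal/mol. Against that stands an electronic interaction energy of -16.4 kcal/mol between the two distorted partners at the transition state at B3LYP-D3(BJ)/def2-SVP in the gas phase. Where do the frontier orbitals stand? The gap from the HOMO of partner B to the LUMO of partner A at B3LYP-D3(BJ)/def2-SVP, 5.1 eV, is smaller than the gap from the HOMO of partner A to the LUMO of partner B at B3LYP-D3(BJ)/def2-SVP, 8.5 eV.

For what comes next, charges are IAO charges and bond orders are Wiberg bond orders in the IAO basis, at B3LYP-D3(BJ)/def2-SVP. Which way has charge moved? Partner B has given up 0.14 e of charge at the transition state, and partner A has taken up 0.14 e of charge at the transition state.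

Now the new bonds at the saddle point. The optimised structure has N5-C2 measuring 2.16 Å at the transition state. The forecast of 2.12 Å for N5-C2 turned out 0.04 Å too short, which counts as a hit. At the other end of the azide you find N1-C4 measuring 2.17 Å. The forecast of 2.40 Å for N1-C4 turned out 0.23 Å too long. For scale, look at the finished ring: N5-C2 measuring 1.46 Å at the product end of the path and N1-C4 measuring 1.50 Å.

How far have the bonds come? Back at the saddle point you read an N5-C2 bond order of 0.31 at the transition state and an N1-C4 bond order of 0.33. The bonds already present in the two partners show an N5-N6 bond order of 1.35, a C2-C4 bond order of 1.51 and an N6-N1 bond order of 2.14. N5-C2 stands at 32% of its change in bond order, and N1-C4 stands at 35% of its change in bond order. The two forming bonds have made 33% of their change in bond order on average, alongside a synchronicity of 0.96 at the transition state. On the position of the saddle point along the path: the blind forecast that the transition state would be central does not hold: this is an early transition state.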